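The forecaster could see the structures, the bonds that change, the level and the medium. It could see no number of the calculation. I start from the same place.

The step as drawn: `O=c1o[cH:8][cH:1][c:2](-c2ccccc2)[cH:9]1.FC(F)(F)[C:3]#[CH:7]>>O=C1O[C@@H:8]2[CH:1]=[C:2](c3ccccc3)[C@H:9]1[C:3](C(F)(F)F)=[CH:7]2`. The step drawn here, read from left to right, is a Diels-Alder reaction of a 2-pyrone with an alkyne. Partner A is `O=c1[cH:9][c:2](-c2ccccc2)[cH:1][cH:8]o1`, which bears C1, C2, C8 and C9, and partner B is `[CH:7]#[C:3]C(F)(F)F`, which bears C3 and C7.

I read the drawing atom by atom. Two bonds form, C9-C3 and C8-C7. C8 carries the ring oxygen. C9 is joined to the carbonyl carbon. C2 bears the phenyl group. C3 bears the trifluoromethyl group, and C7 bears a hydrogen. In the product C2-C1 rises to a double bond. C9-C2 and C1-C8 drop to single bonds, and C3-C7 drops from a triple to a double bond.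

Now the forecaster's line of thought, one step at a time. It mistook C8 for the nucleophilic end of the ring because of the oxygen beside it, though that oxygen makes the far end, C9, the nucleophilic one. It wrongly thought that C9 would be electron-poor since it stands next to the carbonyl, which in fact makes C8 the electron-poor end. It argued, also mistakenly, that the phenyl group on C2 would push density toward C8, though any such push would go toward C9. On the alkyne, the forecaster reasoned that C7 would be the most electrophilic carbon because bonding there would leave negative character on C3, beside the trifluoromethyl group. On the forecaster's premises, that gave a pairing of C8 with C7. The forecaster concluded that C8-C7 should be considerably more advanced than C9-C3 at the transition state. It expected a short C8-C7 and a long C9-C3. It judged that lengths of that kind would belong to a central transition state.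

The height came from a separate line. The forecaster reasoned that the triple bond would have to bend. It expected the pyrone to pay for giving up its delocalization. It thought that the trifluoromethyl group and the supposed polarity match should ease the climb somewhat. It assumed that the complex of the two partners would already have lost part of its translational and rotational freedom. From all this it judged a figure for the barrier.

Now I turn to the calculation. For the energies, the level is ωB97M-V/def2-TZVP//B3LYP-D3(BJ)/def2-SVP in the gas phase and the energies are given in free energy (low modes after Grimme, 1 M), unless something else is named; a barrier is counted from the complex of the two partners.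

How high is the climb? One figure comes out as a 15.1 kcal/mol barrier in electronic energy above the separated molecules at B3LYP-D3(BJ)/def2-SVP in the gas phase. The figure I need is a 27.8 kcal/mol barrier in free energy (low modes after Grimme, 1 M) above the complex of the two partners at ωB97M-V/def2-TZVP//B3LYP-D3(BJ)/def2-SVP in the gas phase. The blind forecast of 28.0 kcal/mol for the barrier in free energy (low modes after Grimme, 1 M) above the complex of the two partners at ωB97M-V/def2-TZVP//B3LYP-D3(BJ)/def2-SVP in the gas phase came out 0.2 kcal/mol too high, which counts as a hit.

What goes into that climb? Distortion has its price: the electronic distortion energy of partner B at B3LYP-D3(BJ)/def2-SVP in the gas phase, 13.5 kcal/mol, is smaller than that of partner A, 16.4 kcal/mol. Against it stands an electronic interaction energy of -14.9 kcal/mol between the two distorted partners at the transition state at B3LYP-D3(BJ)/def2-SVP in the gas phase. The step as a whole ends with a reaction energy of -34.1 kcal/mol in free energy (low modes after Grimme, 1 M) between the minima at the two ends of the path at ωB97M-V/def2-TZVP//B3LYP-D3(BJ)/def2-SVP in the gas phase.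

Next I go to the geometry of the saddle point. The optimised structure has C9-C3 at 2.24 Å at the transition state. The forecast of 2.50 Å for C9-C3 came out 0.26 Å too long. The second new bond comes in with C8-C7 at 2.26 Å. The forecast of 2.15 Å for C8-C7 came out 0.11 Å too short, which counts as a hit. For scale, the path closes with C9-C3 at 1.52 Å at the product end of the path and C8-C7 at 1.52 Å.

I move on to the frontier orbitals. Partner A has the HOMO of partner A at -6.5 eV at B3LYP-D3(BJ)/def2-SVP and the LUMO of partner A at -2.1 eV at B3LYP-D3(BJ)/def2-SVP. Partner B has the HOMO of partner B at -8.9 eV at B3LYP-D3(BJ)/def2-SVP and the LUMO of partner B at -0.3 eV at B3LYP-D3(BJ)/def2-SVP. Of the two pairings, the gap from the HOMO of partner A to the LUMO of partner B at B3LYP-D3(BJ)/def2-SVP, 6.2 eV, is smaller than the gap from the HOMO of partner B to the LUMO of partner A at B3LYP-D3(BJ)/def2-SVP, 6.7 eV.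

Where does the charge go? Here by bond order is meant the Wiberg bond order in the IAO basis, by charge the IAO charge, at B3LYP-D3(BJ)/def2-SVP. In the computed structure, partner A has given up 0.09 e of charge at the transition state, and partner B has taken up 0.09 e of charge at the transition state.

Now the bonds themselves. The new ones show a bond order of 0.31 for C9-C3 at the transition state and a bond order of 0.31 for C8-C7. Inside the ring of partner A I find a bond order of 1.38 for C2-C1, a bond order of 1.35 for C9-C2 and a bond order of 1.41 for C1-C8. In partner B there is a bond order of 2.47 for C3-C7.

What shape does the path have? The path runs in one stage. Along the path C8-C7 and C9-C3 change together. The balance between the new bonds is a synchronicity of 0.99 at the transition state.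

How far have they come? C9-C3 stands at 32% of its change in bond order at the transition state, and C8-C7 stands at 31% of its change in bond order. The two are about level, so the forecast that C8-C7 would be considerably more advanced does not hold. The blind forecast that the transition state would be central does not hold: this is an early transition state.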